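Take the bonds to be made in `COc1ccc([C:3]#[N+:1][N-:8]C)cc1.CS[C:6]#[CH:5]>>COc1ccc(-[c:3]2[n:1][n:8](C)[c:6](SC)[cH:5]2)cc1`: C3-C5 and N8-C6. The step drawn here, read from left to right, is a 1,3-dipolar cycloaddition of a nitrile imine to an alkyne. The nitrile imine offers a chain of three atoms: C3, N1 and N8. C3 is a carbon joined to N1 by a triple bond, and N1 carries the formal plus charge. N8 is joined to N1 by a single bond, carries the formal minus charge and bears a methyl group. On its other side C3 bears a benzene ring, and that ring has a methoxy group para to C3. The alkyne offers two carbons, C5 and C6, joined by a triple bond. C5 is the terminal carbon and bears one hydrogen. C6 bears a methylthio group, attached through sulfur. The two ends of the chain pair with the two ends of the alkyne: the aryl-bearing C3 bonds to the hydrogen-bearing C5, and the methylated N8 bonds to the sulfur-bearing C6. The drawing shows two bonds forming and none breaking outright. What is new in the product is a five-membered ring, a pyrazole, made of C3, N1, N8, C6 and C5, in which the formal charges of N1 and N8 are gone. Gas phase, electronic energies, barriers from the complex of the two partners; the geometries come from B3LYP-D3(BJ)/def2-SVP. At B3LYP-D3(BJ)/def2-SVP this step's barrier is 5.7 kcal/mol, at ωB97M-V/def2-TZVP 8.0 kcal/mol: a move by +2.3 kcal/mol. In its class the 121 steps computed alike have a median move of +1.7 kcal/mol; the middle eight tenths reach from +0.7 kcal/mol to +2.5 kcal/mol: this step lies inside that span. The barrier at ωB97M-V/def2-TZVP of a next step computed alike is estimated by its barrier at B3LYP-D3(BJ)/def2-SVP with the class's median added, give or take 1.0 kcal/mol: in eight of ten cases or more a counted step stayed within the allowance. With nothing added this step's barriers at B3LYP-D3(BJ)/def2-SVP and at ωB97M-V/def2-TZVP lie 2.3 kcal/mol apart; the sum with the median, 7.4 kcal/mol, is 0.6 kcal/mol off, within the allowance. The 121 steps counted include this step.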